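Bonds to make and break in `O=c1o[cH:1][c:9](C(F)(F)F)[cH:3][cH:2]1.C[C:7]#[C:8]C=O>>C[C:7]1=[C:8](C=O)[C@H:2]2C(=O)O[C@@H:1]1[C:9](C(F)(F)F)=[CH:3]2`: C2-C8 and C1-C7 form, and every bond already there stays, at its old order or a new one.

As drawn, from left to right, this step is a Diels-Alder reaction of a 2-pyrone with an alkyne.

Notes on the molecule on the left. It is a six-membered ring holding one oxygen, with a carbonyl carbon right beside that oxygen. Going round from the ring oxygen the atoms run C1, C9, C3, C2, then the carbonyl carbon, which closes back onto the oxygen. C1 and C2 are the two ring carbons that take on new bonds. C1 carries a hydrogen and is bonded directly to the ring oxygen. C2 carries a hydrogen and is bonded directly to the carbonyl carbon. C3 carries a hydrogen too. C9 carries the trifluoromethyl group, so that group stands next to C1, and C3 lies between C9 and C2.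

Now the molecule on the right. It is a chain of four carbons with a triple bond between C7 and C8. C7 bears a methyl group and C8 bears an aldehyde group.

Pairing the ends: C2 bonds to C8, and C1 bonds to C7. So the alkyne carbon with the aldehyde group goes onto the ring carbon next to the carbonyl, and the alkyne carbon with the methyl group goes onto the ring carbon next to the ring oxygen.

The drawn bonds then shift. The ring starts with its carbon-carbon double bonds at C1-C9 and C2-C3. C9-C1 drops to a single bond, and C2-C3 drops to a single bond. C3-C9 rises to a double bond. C8-C7 goes from a triple bond to a double bond.

The product is bicyclic. C1 and C2 are the bridgehead carbons, each still with its hydrogen, and three bridges run between them. One is C7 and C8, joined by their double bond and bearing the methyl and aldehyde groups. One is C9 and C3, joined by their double bond and bearing the trifluoromethyl group. The third is the ring oxygen with the carbonyl carbon, still bonded to C1 and C2 as in the starting ring.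

How far a bond has come means the share that it has made of its change in Wiberg bond order between the path's two ends; energies are electronic, at B3LYP-D3(BJ)/def2-SVP, in the gas phase, counted from the complex of the two partners. The barrier comes to 25.6 kcal/mol, the reaction energy to -32.7 kcal/mol. At the saddle point C2-C8 measures 2.38 Å (bond order 0.26) and C1-C7 measures 2.09 Å (bond order 0.40). On the mean the two forming bonds have come 34% of their way at the saddle point; the 234 steps of its class computed alike show a median of 33%, eight of ten between 31% and 35%: this step lies at the upper edge of that span, within a point of its end. Cut in two at their median reaction energy, -32.0 kcal/mol, these steps part so: the more downhill half has its saddle points at a median of 32%, the other half at 34%: in this class the bonds have come less far at the saddle points of the more downhill steps; this step is of the more downhill half. The 159 classes computed alike, cut in three by their median reaction energies: in the most downhill third (-108.0 kcal/mol to -34.6 kcal/mol) the classes' saddle points lie at a median of 26%, in the middle third at 39%, in the third at the uphill end (-9.5 kcal/mol to +38.3 kcal/mol) at 51%; this step's class, at -32.0 kcal/mol, is of the middle third; for related steps textbooks know this direction, the more downhill the earlier the saddle point, as the Hammond postulate. Eight of ten or more of the steps of this step's class keep within 2 points of its median; allow for as much on a next step of the class; less far the more downhill that next step is.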